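Start with what hangs on the atoms that react. In the ketene `CC(C)[CH:1]=[C:2]=O`, C1 carries an isopropyl group and one hydrogen and is double-bonded to C2. C2 has no hydrogen and no carbon group of its own: its partners are C1 and the ketene oxygen, which is double-bonded to it. The other molecule is isobutyraldehyde, `CC(C)[CH:8]=[O:7]`. Its carbonyl carbon C8 carries an isopropyl group and one hydrogen and is double-bonded to the oxygen O7, which has nothing else attached. Each molecule thus brings an isopropyl group, and in each the branching carbon of that group is bonded directly to a reacting carbon, C1 on one side and C8 on the other. Neither molecule has a ring or a formal charge.

The two molecules join in one reaction step, `CC(C)[CH:1]=[C:2]=O.CC(C)[CH:8]=[O:7]>>CC(C)[C@@H:1]1[C:2](=O)[O:7][C@H:8]1C(C)C`. Two new bonds form: C1-C8 joins the substituted end of the ketene to the aldehyde carbon, and C2-O7 joins the central ketene carbon to the aldehyde oxygen. At the same atoms, the old double bonds give way: C1-C2 drops to a single bond, and C8-O7 drops to a single bond. No atom leaves, and both molecules end up whole in one product.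

That product, `CC(C)[C@@H:8]1[O:7][C:2](=O)[C@H:1]1C(C)C`, is a four-membered cyclic ester. Going round the ring, the atoms run C1, C2, O7, C8 and back to C1. C2 keeps its outer oxygen and is now the ring carbonyl carbon, with O7 as the ring oxygen. The ketene's isopropyl group stays on C1 and the aldehyde's stays on C8, each beside its hydrogen. C1 and C8 are neighbours in the ring, and each is drawn as a stereocentre with a defined configuration.

A card of this reaction's class is counted over 31 reactions that we have computed ourselves, each with a path that joins its two ends; each is, as drawn, a [2+2] cycloaddition of a ketene with a carbonyl compound to a beta-lactone; all of them pair a monosubstituted ketene with an aliphatic aldehyde, come from parent structures in which the group on the ketene's end carbon and the group on the aldehyde's carbonyl carbon are varied, and have 9 to 12 non-hydrogen atoms in all. Energies are electronic energies at ωB97M-V/def2-TZVP//B3LYP-D3(BJ)/def2-SVP in the gas phase; a barrier counts from the separated molecules. Eight of ten barriers of the card lie between 11.7 kcal/mol and 23.1 kcal/mol; the median is 17.9 kcal/mol. As an estimate for a member left out, the median of the others has a mean absolute error of 3.3 kcal/mol; for 48% of the members it lies within two kcal/mol. The card's estimate for this reaction, made without it, comes to 17.8 kcal/mol. Its calculated barrier is 22.2 kcal/mol. Among the card's barriers this one lies inside the span that holds eight of ten. The estimate missed by 4.4 kcal/mol, too low; that is larger than the card's mean error of 3.3 kcal/mol. At the saddle point, C1-C8 measures 2.10 Å to 2.45 Å in eight of ten of the card's reactions, 2.33 Å by the card's estimate and 2.37 Å in the calculation; C2-O7 measures 1.68 Å to 2.10 Å in eight of ten of the card's reactions, 1.83 Å by the card's estimate and 1.74 Å in the calculation. The saddle point is early, judged by how far the bond changes have come.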